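`O=[C:8]1[CH2:3]/[C:2](=C\c2ncco2)[O:7]1`

C3-C8 and O7-C2 are the bonds to look at in `O=[C:8]1[CH2:3]/[C:2](=C\c2ncco2)[O:7]1>>O=[C:8]=[O:7].C(c1ncco1)=[C:2]=[CH2:3]`.

The step drawn here, read from left to right, is a loss of carbon dioxide from a 4-alkylidene beta-lactone to an allene.

What stands on the left? A single molecule, `O=[C:8]1[CH2:3]/[C:2](=C\c2ncco2)[O:7]1`. Its ring holds four atoms, C8, C3, C2 and O7, and C8 is the carbonyl carbon of the lactone.

What stands on the right? Two separate molecules. One is carbon dioxide, `O=[C:8]=[O:7]`, with C8 as its central carbon and O7 as one of its two oxygens. The other is the allene `[CH2:3]=[C:2]=Cc1ncco1`, with C2 as its central carbon and C3 at one end.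

Which bonds are gone? Two bonds break and none forms. C3-C8 breaks, and O7-C2 breaks. The four-membered ring is absent from the product side.

What is new on the product side? No pair of atoms is bonded there that was unbonded in the reactant. C3-C2 rises to a double bond. C8-O7 rises to a double bond.

What sits at the reacting atoms? C3 is a methylene carbon with two hydrogens. Outside the ring, C2 carries a double bond to a carbon with one hydrogen, and that carbon bears an oxazole ring, attached through the ring carbon that lies between nitrogen and oxygen.

The class is one in which one molecule becomes two; both reaction energies are taken between the separate, relaxed molecules of the two sides, the reactant side's energy being taken off the product side's; everything here is at B3LYP-D3(BJ)/def2-SVP in the gas phase, the geometries and harmonic frequencies too. This step's reaction energy: 3.4 kcal/mol in electronic energy, 0.2 kcal/mol with zero-point energy; the correction is -3.2 kcal/mol. Every vibration keeps some energy even at absolute zero, its zero-point energy; one molecule ends as two, so some vibrations have turned into free motion, and the product side holds less zero-point energy. Over 8,144 computed steps of every class in which one molecule becomes two (up to 24 non-hydrogen atoms), the median correction is -3.8 kcal/mol, four in five from -5.0 kcal/mol to -2.4 kcal/mol; without a class to go by, the estimate is the electronic reaction energy less 3.8 kcal/mol, give or take 1.4 kcal/mol. Narrowed to this class (60 counted steps) the median correction is -3.1 kcal/mol and four in five fall between -3.3 kcal/mol and -2.9 kcal/mol; the step told here stands inside that range. To estimate the reaction energy with zero-point energy of a further step of this class, take 3.1 kcal/mol off its electronic reaction energy and allow 0.2 kcal/mol, as far as that range reaches from the median; neither margin says how accurate a reaction energy is at this level: each measures the spread of the correction. Worked on this step, the rule by the count of molecules gives -0.4 kcal/mol; computed: 0.2 kcal/mol; 0.6 kcal/mol apart, inside the count's margin of 1.4 kcal/mol. By the class's rule the estimate is 3.4 kcal/mol less 3.1 kcal/mol, or 0.3 kcal/mol: a gap of 0.1 kcal/mol to the computed 0.2 kcal/mol, inside that rule's margin of 0.2 kcal/mol; here the class's rule comes nearer.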